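One new bond has to be made in `COC(=O)[C:1](/[CH:5]=[CH:2]/c1ccc(OC)cc1)=[N+:8]=[N-:9]>>COC(=O)[C:1]1=[CH:5][C@@H:2](c2ccc(OC)cc2)[N:9]=[N:8]1`, and that is C2-N9; as drawn, no bond has to be broken. Three further bonds are redrawn in the same step: C2-C5 and C1-N8 each drop to a single bond and C5-C1 rises to a double bond. As drawn, from left to right, this step is a 1,5-electrocyclisation of a vinyldiazo compound to a 3H-pyrazole.

The reactant is an open chain. C1 carries the ester group and the diazo unit, in which N8 bears the formal positive charge and N9 the formal negative charge. C5 carries one hydrogen and joins C1 to C2, while C2 carries one hydrogen and the para-methoxyphenyl group. Read along the atoms, N9, N8, C1, C5 and C2 make a row of five, and its two ends are N9 and C2. The new bond joins these two ends, so a ring closes. The ring of the product has five members, three carbons and two nitrogens, and the product is drawn with no formal charges. In the product C1 still carries the ester group and is joined to N8 and C5. C2 has three bonded neighbours in the reactant and four in the product, and the product is drawn with a defined configuration at C2. The bonds of the ester group and of the aryl ring are drawn alike on both sides.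

The drawing leaves the energies open, and also the place of the saddle point along the path. Barriers are counted from the minimum at the reactant end of the path; unless something else is named they are given in electronic energy, in the gas phase, at B3LYP-D3(BJ)/def2-SVP. By bond order is meant the Wiberg bond order in the IAO basis.

The atoms to watch are C2 and N9. At 4% of the stretch of the path in which the bonds change the electronic energy at B3LYP-D3(BJ)/def2-SVP in the gas phase is 19.0 kcal/mol above the minimum at the reactant end of the path, with C2-N9 at 2.59 Å (bond order 0.11).

Where does the transition state lie? The transition state comes at 46% of the stretch of the path in which the bonds change. How high does it stand? The calculation gives a 26.6 kcal/mol barrier in electronic energy above the minimum at the reactant end of the path at B3LYP-D3(BJ)/def2-SVP in the gas phase. Beside it stands a 27.5 kcal/mol barrier in electronic energy above the minimum at the reactant end of the path at ωB97M-V/def2-TZVP//B3LYP-D3(BJ)/def2-SVP in the gas phase. How far have the bond changes come at that saddle point? Judged by how far the bond changes have come, the transition state is central. At what point of the path has C2-N9 changed by half? C2-N9 is half changed at 53% of the stretch of the path in which the bonds change. The path has a single stage.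

The bond to look at next is again C2-N9. At 99% of the stretch of the path in which the bonds change the electronic energy at B3LYP-D3(BJ)/def2-SVP in the gas phase is 13.4 kcal/mol above the minimum at the reactant end of the path, with C2-N9 at 1.57 Å (bond order 0.93). At 99% of that stretch the path is not yet at its end: the energy there lies 6.8 kcal/mol above the minimum at the product end of the path. The step comes out with a 6.6 kcal/mol reaction energy in electronic energy between the minima at the two ends of the path at B3LYP-D3(BJ)/def2-SVP in the gas phase. On the same geometries the more reliable ωB97M-V/def2-TZVP gives this step a reaction energy of -2.6 kcal/mol. Whether the step is uphill or downhill therefore depends on the level.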